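In `O=[N+]([O-])c1ccc([N:9]=[N+:3]=[N-:5])cc1.CO[C:8](C)=[CH2:4]>>CO[C@@:8]1(C)[N:5]=[N:3][N:9](c2ccc([N+](=O)[O-])cc2)[CH2:4]1`, how high is the barrier, and how much does that number depend on the level of theory I choose?

Let us begin with the bonds, since every number here belongs to them. Two new bonds have to be made: N9-C4 and N5-C8. N9 is the nitrogen that carries the benzene ring with the nitro group, and it joins the methylene end C4. N5 is the terminal nitrogen, and it joins C8, the carbon with the methoxy and methyl groups. Nothing has to break outright. C4-C8 drops to a single bond, and N9-N3 drops to a single bond.

The step drawn here, read from left to right, is a 1,3-dipolar cycloaddition of an azide to an alkene.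

Between the two sides lies a saddle point, at which the reacting atoms form a ring of five atoms. That saddle point and the minima on both sides were optimised at B3LYP-D3(BJ)/def2-SVP, and every other level you will meet here is a single point on those geometries. So there are three things to ask. What barrier does the geometry's own level give? What do the other levels give on the same structures? And how large is each shift against the first value?

Unless something else is named, barriers are counted from the separated molecules and given in electronic energy, in the gas phase, at B3LYP-D3(BJ)/def2-SVP.

Our starting value is an 18.7 kcal/mol barrier at B3LYP-D3(BJ)/def2-SVP in the gas phase, in electronic energy, above the separated molecules. Now hold the geometries fixed and change the level. The first single point yields a 23.6 kcal/mol barrier at B3LYP/6-31G(d)//B3LYP-D3(BJ)/def2-SVP in the gas phase, in electronic energy, above the separated molecules. Another functional on that same basis set delivers a 23.3 kcal/mol barrier at M06-2X/6-31G(d)//B3LYP-D3(BJ)/def2-SVP in the gas phase, in electronic energy, above the separated molecules. One further functional comes with two basis sets. The first of them gives us a 23.9 kcal/mol barrier at ωB97X-D/def2-SVP//B3LYP-D3(BJ)/def2-SVP in the gas phase, in electronic energy, above the separated molecules. The second brings a 24.7 kcal/mol barrier at ωB97X-D/6-311+G(d,p)//B3LYP-D3(BJ)/def2-SVP in the gas phase, in electronic energy, above the separated molecules.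

What about the product side of the step? Take the levels in the same order. The geometry's own level has a reaction energy of -26.4 kcal/mol at B3LYP-D3(BJ)/def2-SVP in the gas phase, in electronic energy, between the separate, relaxed molecules of the two sides. Next stands a reaction energy of -21.6 kcal/mol at B3LYP/6-31G(d)//B3LYP-D3(BJ)/def2-SVP in the gas phase, in electronic energy, between the separate, relaxed molecules of the two sides. The level that shares its basis set offers a reaction energy of -33.4 kcal/mol at M06-2X/6-31G(d)//B3LYP-D3(BJ)/def2-SVP in the gas phase, in electronic energy, between the separate, relaxed molecules of the two sides. The remaining functional has a reaction energy of -33.0 kcal/mol at ωB97X-D/def2-SVP//B3LYP-D3(BJ)/def2-SVP in the gas phase, in electronic energy, between the separate, relaxed molecules of the two sides. With its second basis set, the value is a reaction energy of -30.1 kcal/mol at ωB97X-D/6-311+G(d,p)//B3LYP-D3(BJ)/def2-SVP in the gas phase, in electronic energy, between the separate, relaxed molecules of the two sides.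

Now back to the barrier, for your second question, with each level set against the one that found the geometry. For the first single point, in electronic energy in the gas phase, the change from B3LYP-D3(BJ)/def2-SVP to B3LYP/6-31G(d)//B3LYP-D3(BJ)/def2-SVP raises the barrier, counted from the separated molecules, by 4.9 kcal/mol. For the level that shares its basis set, in electronic energy in the gas phase, the change from B3LYP-D3(BJ)/def2-SVP to M06-2X/6-31G(d)//B3LYP-D3(BJ)/def2-SVP raises the barrier, counted from the separated molecules, by 4.6 kcal/mol. For the remaining functional, in electronic energy in the gas phase, the change from B3LYP-D3(BJ)/def2-SVP to ωB97X-D/def2-SVP//B3LYP-D3(BJ)/def2-SVP raises the barrier, counted from the separated molecules, by 5.2 kcal/mol. With its second basis set, in electronic energy in the gas phase, the change from B3LYP-D3(BJ)/def2-SVP to ωB97X-D/6-311+G(d,p)//B3LYP-D3(BJ)/def2-SVP raises the barrier, counted from the separated molecules, by 6.0 kcal/mol.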